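Which bonds have to be made and broken in `[CH:1]#[N+:6][CH2-:7].C[C:3]1=[CH:5]C1>>C[C@@:3]12C[C@@H:5]1[CH:1]=[N:6][CH2:7]2`?

The step drawn here, read from left to right, is a 1,3-dipolar cycloaddition of a nitrile ylide to an alkene.

Two bonds form, C1-C5 and C7-C3, and none breaks. C5-C3 drops to a single bond.

What is the first molecule? `[CH:1]#[N+:6][CH2-:7]` is an open chain of three heavy atoms. C1 stands at one end, carries one hydrogen and has a triple bond to N6 in the middle. N6 has a formal positive charge and bears no hydrogen. C7, at the other end, is a methylene carbon with a formal negative charge.

What is the second molecule? `C[C:3]1=[CH:5]C1` is a three-membered ring with its double bond between C3 and C5. C3 carries a methyl group, C5 carries one hydrogen, and the third ring atom, which has no label, is a methylene carbon.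

Which end of the chain meets which alkene carbon? C1, the end with the hydrogen, is joined to C5, the alkene carbon with the hydrogen. C7, the methylene end, is joined to C3, the alkene carbon with the methyl group.

What is new in the product, `C[C@:3]12[CH2:7][N:6]=[CH:1][C@H:5]1C2`? It has a five-membered ring of C1, C5, C3, C7 and N6, fused to the three-membered ring through the atoms C3 and C5. C3 now bears four carbons, and C5 bears three carbons and its hydrogen. C1 and N6 share a double bond, and the drawn formal charges are gone.

Counted from the separated molecules: electronic energies, gas phase, geometries from B3LYP-D3(BJ)/def2-SVP throughout.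

This step's barrier reads 5.3 kcal/mol at M06-2X/def2-TZVP and 5.2 kcal/mol at ωB97M-V/def2-TZVP, a move by -0.1 kcal/mol. That move has a median of -0.2 kcal/mol in its class (102 steps computed alike) and runs from -0.5 kcal/mol to +0.1 kcal/mol in eight of ten: this step lies inside that span. A small median move, -0.2 kcal/mol: on a next step of this class computed alike allow for 0.3 kcal/mol around the barrier at M06-2X/def2-TZVP with the median added: so near the sum came to the barrier at ωB97M-V/def2-TZVP in eight of ten or more of these steps. For this step too the sum came within the allowance: 5.1 kcal/mol, 0.1 kcal/mol from its barrier at ωB97M-V/def2-TZVP.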